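Bonds to make and break, read off `c1ccc([C:5]#[N+:9][CH2-:3])cc1.CO[CH:7]=[CH2:6]>>CO[C@H:7]1[C:5](c2ccccc2)=[N:9][CH2:3][CH2:6]1`: C5-C7 and C3-C6 form, and no bond is drawn as breaking outright. The step drawn here, read from left to right, is a 1,3-dipolar cycloaddition of a nitrile ylide to an alkene. The reacting core of the molecule on the left is a chain of three heavy atoms. C5 carries the phenyl ring and is triple-bonded to N9, N9 has the formal plus charge, and C3 is a methylene end with the formal minus charge. The partner is methyl vinyl ether: C7 holds one hydrogen and the methoxy oxygen, and C6 is its methylene end. C7-C6 drops to a single bond. The triple bond between C5 and N9 is drawn as a double bond in the product, an imine inside the new ring, and both formal charges are gone from the drawing. The five ring atoms of the product are C7, C5, N9, C3 and C6, which places the methoxy-bearing carbon directly beside the phenyl-bearing carbon. C3 and C6 are two adjacent methylene groups there. C7 is a stereocentre in the product, drawn as one enantiomer. A solvent model enters by single points alone, on the geometries optimised in the gas phase; one level serves throughout, B3LYP-D3(BJ)/def2-SVP, and the energies are electronic; the zero of every barrier is the separated molecules. For this step a barrier of 5.7 kcal/mol in the gas phase stands beside one of 7.0 kcal/mol in a conductor-like polarizable continuum model of toluene; that makes a shift of +1.3 kcal/mol. Across the 166 steps counted in this class, the shifts centre on a median of +1.0 kcal/mol, with eight of ten inside +0.5 kcal/mol to +1.5 kcal/mol; this step, itself counted, lies within that span. For a further step that belongs to this class, add 1.0 kcal/mol to its barrier in the gas phase to estimate the one in the conductor-like model of toluene; that estimate has a margin of 0.5 kcal/mol, the farthest that the span runs from its median; what the margin covers is the shift's spread among the counted steps, not a model's error. Worked through for this step, 5.7 kcal/mol plus 1.0 kcal/mol equals 6.7 kcal/mol; the barrier computed in the conductor-like model of toluene is 7.0 kcal/mol; the two lie 0.3 kcal/mol apart, inside the margin; the barrier in the gas phase, left as it is, lies 1.3 kcal/mol from the value computed in the conductor-like model of toluene.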